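In `CC(C)(C)[C:5]([CH:3]=[CH2:8])=[CH2:4].FC[CH:2]=[O:7]>>CC(C)(C)[C:5]1=[CH:3][CH2:8][C@@H:2](CF)[O:7][CH2:4]1`, a tert-butyl group sits on C5, and C3 next to it carries one hydrogen. The two outer carbons of the chain, C4 and C8, are plain methylene ends. The partner is a small aldehyde: C2 carries one hydrogen and a fluoromethyl group, and its double bond runs to O7. As drawn, from left to right, this step is a hetero-Diels-Alder reaction of a diene with a heterodienophile.

Read from the drawing, C8-C2 forms and C4-O7 forms, and a six-membered ring closes that holds O7. C3-C5 rises to a double bond. C8-C3 drops to a single bond, C5-C4 drops to a single bond, and C2-O7 drops to a single bond. The tert-butyl group ends up on the ring double bond, and the fluoromethyl group on the ring carbon beside O7.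

The calculation locates a saddle point for this step, and there the reacting atoms form a ring of six atoms, with an endo shape. That saddle point and the minima on both sides were optimised at B3LYP-D3(BJ)/def2-SVP; every other level here is a single point on those structures. For someone planning this reaction, the open questions are plain. How high is the barrier? And how much does that number differ from level to level?

The level is B3LYP-D3(BJ)/def2-SVP in the gas phase, the energies are given in electronic energy and a barrier is counted from the separated molecules, unless something else is named. The calculation assigns this ring closure a barrier of 13.2 kcal/mol at B3LYP-D3(BJ)/def2-SVP in the gas phase, in electronic energy, above the separated molecules. One single point gives it a barrier of 20.8 kcal/mol at B3LYP/def2-SVP//B3LYP-D3(BJ)/def2-SVP in the gas phase, in electronic energy, above the separated molecules. The other single point gives it a barrier of 17.4 kcal/mol at ωB97X-D/def2-SVP//B3LYP-D3(BJ)/def2-SVP in the gas phase, in electronic energy, above the separated molecules.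

Now the reaction energies, for the diene and the aldehyde going over to the ring. For the ring product, the calculation has a -33.3 kcal/mol reaction energy at B3LYP-D3(BJ)/def2-SVP in the gas phase, in electronic energy, between the separate, relaxed molecules of the two sides. The first single point gives a -28.0 kcal/mol reaction energy at B3LYP/def2-SVP//B3LYP-D3(BJ)/def2-SVP in the gas phase, in electronic energy, between the separate, relaxed molecules of the two sides. The second gives a -38.0 kcal/mol reaction energy at ωB97X-D/def2-SVP//B3LYP-D3(BJ)/def2-SVP in the gas phase, in electronic energy, between the separate, relaxed molecules of the two sides.

Each single point can now be set against the level of the optimisation, barrier by barrier. For the first, in electronic energy in the gas phase, the change from B3LYP-D3(BJ)/def2-SVP to B3LYP/def2-SVP//B3LYP-D3(BJ)/def2-SVP raises the barrier, counted from the separated molecules, by 7.6 kcal/mol. For the second, in electronic energy in the gas phase, the change from B3LYP-D3(BJ)/def2-SVP to ωB97X-D/def2-SVP//B3LYP-D3(BJ)/def2-SVP raises the barrier, counted from the separated molecules, by 4.2 kcal/mol.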